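We start with the bonds that have to be made and broken, and we put the drawing on the board: `CC[N+:9](=[CH2:8])[O-:4].FC(F)(F)[CH:2]=[CH2:3]>>CC[N:9]1[CH2:8][CH2:3][C@@H:2](C(F)(F)F)[O:4]1`. Two bonds form, C8-C3 and O4-C2. C8-N9 drops to a single bond, and C3-C2 drops to a single bond.

Let us look at the ends of each molecule. On the left, C8 is a methylene end, double-bonded to N9. N9 carries the ethyl group and a formal positive charge, and O4 carries a formal negative charge. In the alkene, C2 bears the trifluoromethyl group and C3 is the methylene end. C8 meets C3, O4 meets C2, and the product is a five-membered ring running N9, C8, C3, C2, O4.

As drawn, from left to right, this step is a 1,3-dipolar cycloaddition of a nitrone to an alkene.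

The saddle point and the minima on both sides are optimised at B3LYP-D3(BJ)/def2-SVP, in the gas phase. At that saddle point the reacting atoms form a ring of five atoms, in the exo arrangement. Two questions now stand on the board. How high is this saddle point above the separated molecules? And how far does that number differ from one level to another?

We fix our convention: energies are given in electronic energy at B3LYP-D3(BJ)/def2-SVP in the gas phase and a barrier is counted from the separated molecules, unless something else is named.

We begin where the structures were found, and the saddle point comes out with a barrier of 3.4 kcal/mol at B3LYP-D3(BJ)/def2-SVP in the gas phase, in electronic energy, above the separated molecules. Single points on those optimised structures come next, and the calculation yields a barrier of 9.6 kcal/mol at B3LYP/6-31G(d)//B3LYP-D3(BJ)/def2-SVP in the gas phase, in electronic energy, above the separated molecules. The second single point brings a barrier of 4.2 kcal/mol at M06-2X/6-31G(d)//B3LYP-D3(BJ)/def2-SVP in the gas phase, in electronic energy, above the separated molecules.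

Now we turn to the product side, and we ask how much energy separates `CCN1CC[C@@H](C(F)(F)F)O1` from the two reactants. We begin again with the optimised structures, which give a reaction energy of -34.0 kcal/mol at B3LYP-D3(BJ)/def2-SVP in the gas phase, in electronic energy, between the separate, relaxed molecules of the two sides. The first single point carries a reaction energy of -30.1 kcal/mol at B3LYP/6-31G(d)//B3LYP-D3(BJ)/def2-SVP in the gas phase, in electronic energy, between the separate, relaxed molecules of the two sides. The second one carries a reaction energy of -44.4 kcal/mol at M06-2X/6-31G(d)//B3LYP-D3(BJ)/def2-SVP in the gas phase, in electronic energy, between the separate, relaxed molecules of the two sides.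

Back to the barrier, and how each single point stands against the level of the optimisation. Going from B3LYP-D3(BJ)/def2-SVP to B3LYP/6-31G(d)//B3LYP-D3(BJ)/def2-SVP, in electronic energy in the gas phase, raises the barrier, counted from the separated molecules, by 6.2 kcal/mol. Then we take the other one: going from B3LYP-D3(BJ)/def2-SVP to M06-2X/6-31G(d)//B3LYP-D3(BJ)/def2-SVP, in electronic energy in the gas phase, moves the barrier, counted from the separated molecules, by 0.8 kcal/mol: the two values count as about the same. Outside that comparison, ωB97M-V/def2-TZVP, which benchmarks usually find more accurate, gives this step a barrier of 9.1 kcal/mol and a reaction energy of -36.3 kcal/mol on the same geometries.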